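Start with what you can read off at the reacting atoms of this step: `F[C:3](=[CH2:5])[CH:1]=[O:6].CCO[CH:7]=[CH2:4]>>CCO[C@H:7]1[O:6][CH:1]=[C:3](F)[CH2:5][CH2:4]1`. The step drawn here, read from left to right, is a hetero-Diels-Alder reaction of a heterodiene with an alkene. What sits at those atoms? On the left you have two molecules. One of them, `[CH2:5]=[C:3](F)[CH:1]=[O:6]`, is a small unsaturated aldehyde: C1 carries the aldehyde hydrogen and is double-bonded to the oxygen O6, and its neighbour C3 bears a fluorine atom and is double-bonded to the methylene carbon C5. The other, `[CH2:4]=[CH:7]OCC`, is ethyl vinyl ether: an ethoxy group sits on C7, and C4 is the methylene end of its double bond. And on the right? You have one molecule, `CCO[C@@H:7]1[CH2:4][CH2:5][C:3](F)=[CH:1][O:6]1`, a six-membered ring with a single oxygen atom in it. Which bonds are new? Two bonds form. C5-C4 joins the two methylene ends, and O6-C7 joins the aldehyde oxygen to the carbon that bears the ethoxy group. Which bonds are gone? As drawn, the double bonds of the left side are lost as double bonds: C1-O6 drops to a single bond, C5-C3 drops to a single bond, and C4-C7 drops to a single bond. Meanwhile C3-C1 rises to a double bond. What about C7? The product is drawn with one configuration at that carbon, a stereocentre that the left side does not have. Both reaction energies are differences between the separate, relaxed molecules of the two sides, product side less reactant side; throughout this class two molecules become one; the level is B3LYP-D3(BJ)/def2-SVP in the gas phase, for geometries and harmonic frequencies too. The correction of this step is +5.5 kcal/mol: its reaction energy is -33.5 kcal/mol in electronic energy and -28.0 kcal/mol with zero-point energy. The correction is a change in zero-point energy, the energy that every vibration keeps even at absolute zero: two molecules end as one, so free motion has turned into further vibrations, and the product side holds more zero-point energy. Across all classes, over 22,029 computed steps in which two molecules become one (none larger than 28 non-hydrogen atoms), the corrections centre on a median of +4.5 kcal/mol, with four in five between +3.4 kcal/mol and +5.6 kcal/mol; where no class is known, add 4.5 kcal/mol to the electronic reaction energy and keep a margin of 1.1 kcal/mol. That margin comes from the classes counted, most of them cycloadditions, and holds less often outside them. Set apart as this class, 174 counted steps show a median correction of +5.3 kcal/mol, with +4.9 kcal/mol to +6.0 kcal/mol for four in five; this step lies inside that range. The class's rule gives a further step's reaction energy with zero-point energy as its electronic reaction energy plus 5.3 kcal/mol, give or take 0.7 kcal/mol, that range's farthest reach from its median; neither margin says how accurate a reaction energy is at this level: each measures the spread of the correction. On this step the coarser rule gives -29.0 kcal/mol against -28.0 kcal/mol computed: 1.0 kcal/mol apart, inside the coarser rule's margin of 1.1 kcal/mol. With the class's median instead, -33.5 kcal/mol plus 5.3 kcal/mol makes -28.2 kcal/mol, 0.2 kcal/mol away from the computed -28.0 kcal/mol, inside the class's margin of 0.7 kcal/mol; of the two the class's rule lands nearer.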